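`[H]/N=[C:3](\[NH2:1])[N:4](C)[C:5](=C)C`

Four reacting atoms, N1, C3, N4 and C5, make up the ring at the saddle point of this step, and the drawn reaction is `[H]/N=[C:3](\[NH2:1])[N:4](C)[C:5](=C)C>>C[N:4]=[C:3]=N.C=[C:5](C)[NH2:1]`. The steps of one class all share one pattern of changing bonds between the same elements; in this step a carbon-nitrogen bond forms, two carbon-nitrogen bonds break and a carbon-nitrogen single bond becomes a double bond; the members are steps that start from one molecule, taken from a public data set and computed anew. The sorting looks at the changing bonds and at which of them share an atom, at nothing beyond in the molecule; the members hold up to 10 non-hydrogen atoms. The starting molecule is a guanidine. C3 is its central carbon and carries three nitrogens. One is an unlabelled nitrogen with one hydrogen, joined to C3 by a double bond. N1 is an amino group with two hydrogens, on a single bond to C3. N4 bears no hydrogen: besides its single bond to C3 it holds a methyl group and C5. C5 is the central carbon of an isopropenyl group, with a methyl group of its own and a double bond to a methylene end. C3-N1 breaks and C5-N1 forms. N4-C5 breaks, and N4-C3 rises to a double bond. The one molecule comes apart into two. One product is a carbodiimide: C3 now bears two double bonds to nitrogen, one to N4 and one to the nitrogen with the hydrogen. The other is an enamine: C5 now bears the amino group N1 in place of N4.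

The two barriers are taken from the minimum at the reactant end of the path; one level serves throughout, B3LYP-D3(BJ)/def2-SVP in the gas phase, for geometries and harmonic frequencies too; in this class one molecule passes through the saddle point. The energy that vibrations keep at absolute zero, the zero-point energy, differs between starting point and saddle point: that difference is added to the electronic barrier. -2.4 kcal/mol: that is the correction of this step, whose barrier is 69.4 kcal/mol in electronic energy and 67.0 kcal/mol with zero-point energy. 156 of this class's steps give a median correction of -2.5 kcal/mol; their middle four fifths span -3.6 kcal/mol to -1.6 kcal/mol; the step told here lies inside that range. To estimate a further step of this class, take 2.5 kcal/mol off its electronic barrier and expect to be within 1.1 kcal/mol, as for at least four in five counted steps. What the median correction gives here, 66.9 kcal/mol, misses the computed 67.0 kcal/mol by 0.1 kcal/mol: inside the margin.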